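The chloro member is drawn as `Cl/[CH:1]=[CH:3]/[CH:7]=[CH2:8].CC(=O)/[CH:5]=[CH:2]/C(F)(F)F>>CC(=O)[C@H:5]1[CH2:8][CH:7]=[CH:3][C@@H:1](Cl)[C@@H:2]1C(F)(F)F`, and the nitro member as `O=[N+]([O-])/[CH:1]=[CH:3]/[CH:7]=[CH2:8].CC(=O)/[CH:5]=[CH:2]/C(F)(F)F>>CC(=O)[C@H:5]1[CH2:8][CH:7]=[CH:3][C@@H:1]([N+](=O)[O-])[C@@H:2]1C(F)(F)F`.

The two reactions drawn here belong to one class: read from left to right, each is a Diels-Alder reaction.

One group separates the two structures: C1 carries a chloro group in the chloro member and a nitro group in the nitro member, and every other atom is drawn alike. In each member the diene is an open chain of four carbons, running C1, C3, C7, C8, with double bonds at C3-C1 and C8-C7 and a single bond at C7-C3 between them. C8 is an unsubstituted methylene end. The dienophile is one and the same molecule in both members: a carbon-carbon double bond, C5-C2, with an acetyl group on C5 and a trifluoromethyl group on C2, the two groups drawn trans across it.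

In both reactions two new carbon-carbon bonds form, C8-C5 and C1-C2, and no bond is drawn as breaking. C3-C1, C8-C7 and C5-C2 each drop to a single bond, and C7-C3 rises to a double bond. The changed group stands directly on C1, an atom of the diene that gains a bond.

Each product is a cyclohexene, a six-membered carbon ring closed through C1, C2, C5, C8, C7 and C3, with its double bond at C7-C3. On that ring C1 holds the chloro or nitro group, C2 the trifluoromethyl group and C5 the acetyl group.

Gaps of 1.0 kcal/mol or less are left uncalled; the two barriers have one kind of zero: the separated molecules; no structure is optimised anew for either level: the geometries are those of B3LYP-D3(BJ)/def2-SVP; every barrier below is an electronic energy in the gas phase.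

At B3LYP-D3(BJ)/def2-SVP the calculation gives 8.4 kcal/mol for the chloro member and 9.0 kcal/mol for the nitro member; the gap, 0.6 kcal/mol, is too close to call.

At B3LYP-D3(BJ)/def2-TZVP one finds a barrier of 14.1 kcal/mol for the chloro member and of 15.5 kcal/mol for the nitro member, a gap of 1.4 kcal/mol with the chloro member as the lower.

Between B3LYP-D3(BJ)/def2-SVP and B3LYP-D3(BJ)/def2-TZVP the two barriers move by +5.7 kcal/mol (the chloro member) and +6.5 kcal/mol (the nitro member): the gap (the nitro member's barrier less the chloro member's) goes from +0.6 kcal/mol to +1.4 kcal/mol and so moves by 0.8 kcal/mol.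

Taking the counted pairs of the class together, 3,505 pairs of 3,749 reactions, the median size of a barrier's move is 4.1 kcal/mol, that of a gap's move 0.3 kcal/mol; 0.7 kcal/mol or less holds for eight of ten gaps; the order that is called at B3LYP-D3(BJ)/def2-SVP, in 2,051 pairs, stands at B3LYP-D3(BJ)/def2-TZVP in 1,809, is turned round in 2 and is too close to call in 240; the count holds this pair too.

With a further pair of the class in view, what the gap is at B3LYP-D3(BJ)/def2-SVP serves as the estimate at B3LYP-D3(BJ)/def2-TZVP, and 0.7 kcal/mol is what eight of ten keep within; against a gap's 0.3 kcal/mol, a barrier's own median move is 4.1 kcal/mol: twice as much or more; these numbers leave aside how near either level comes to the truth.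

With 0.8 kcal/mol, the move of this pair's gap lies beyond the 0.7 kcal/mol that eight of ten keep; too close to call at B3LYP-D3(BJ)/def2-SVP, the pair's order is called at B3LYP-D3(BJ)/def2-TZVP: the chloro member has the lower barrier.

How often such an estimate holds was counted on some computed cases of the class; for further cases it may hold less often.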